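The two carbons of the triple bond in the alkyne `C[C:4]#[C:2]c1ccc(C(=O)OC)cc1` carry different groups: C4 bears a methyl group, and C2 bears a benzene ring whose para position holds a methyl ester group. Neither alkyne carbon bears a hydrogen. The partner `[N-:9]=[N+:1]=[O:6]` is an open chain of three atoms with N1 in the middle, N9 at one end and O6 at the other; as drawn, N1 carries a positive formal charge and N9 a negative one. The reaction as drawn is `[N-:9]=[N+:1]=[O:6].COC(=O)c1ccc([C:2]#[C:4]C)cc1>>COC(=O)c1ccc(-[c:2]2[n:9][n:1][o:6][c:4]2C)cc1`. As drawn, from left to right, this step is a 1,3-dipolar cycloaddition of nitrous oxide to an alkyne. Two bonds form, each joining an end of the chain to a carbon of the alkyne: O6-C4 links the oxygen to the methyl-bearing carbon, and N9-C2 links the terminal nitrogen to the aryl-bearing carbon. The product `COC(=O)c1ccc(-[c:2]2[n:9][n:1][o:6][c:4]2C)cc1` contains a five-membered ring, whose atoms run C2, N9, N1, O6, C4. O6-N1 and N1-N9, each drawn as a double bond in the chain, and C4-C2, drawn as a triple bond in the alkyne, all stand in the product as bonds of that ring. The formal charges on N1 and N9 are absent from the drawn product. In that product the methyl group on C4 stands next to O6, and the aryl group on C2 stands next to N9. Each barrier stands above the separated molecules; every barrier here is an electronic energy at B3LYP-D3(BJ)/def2-SVP; no structure was relaxed in a solvent model: each such model acts on the gas-phase geometries as they are. This step's barrier stands at 26.6 kcal/mol in a conductor-like polarizable continuum model of acetonitrile and at 25.8 kcal/mol in the SMD (solvation model based on density) continuum model of acetonitrile, a shift of -0.8 kcal/mol with the change of model. Among the steps counted for the class, 119 in all, the barrier shifts by a median of -1.1 kcal/mol, in eight of ten steps by -1.3 kcal/mol to -0.7 kcal/mol; this step, itself counted, lies within that span. Should a further step of the class come up, take 1.1 kcal/mol off its barrier in the conductor-like model of acetonitrile to estimate the one in the SMD model of acetonitrile; the margin that goes with the estimate is 0.4 kcal/mol (so far does the span reach from its median); such a margin leaves each model's own error aside. With this step's own numbers the rule reads 26.6 kcal/mol less 1.1 kcal/mol, or 25.5 kcal/mol, and the calculation in the SMD model of acetonitrile has 25.8 kcal/mol; the two lie 0.3 kcal/mol apart, inside the margin; the barrier in the conductor-like model of acetonitrile, left as it is, lies 0.8 kcal/mol from the value computed in the SMD model of acetonitrile.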